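`[H]/N=[C:9](/N)[C:2](=C)[C:4](N)=[O:7]`

A: The forecaster thought first of a migration: it pictured the amidine carbon C9 moving from a carbon end to an oxygen end. The drawn structures are `[H]/N=[C:9](/N)[C:2](=C)[C:4](N)=[O:7]` and `[H]/N=[C:9](/N)[O:7][C:4](N)=[C:2]=C`.

B: What can be read off them without any reasoning?

A: In the starting material C9 carries an imine nitrogen and an amino group. It is joined to C2. C2 bears a methylene end and is joined to C4, the amide carbon, which holds an amino group and O7. In the step, C9-C2 breaks and C9-O7 forms. C4-C2 rises to a double bond, and C4-O7 drops to a single bond. C2 then holds two double bonds in a row.

B: And the atoms that take part?

A: C9, C2, C4 and O7. They form a ring of four atoms at the transition state.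

B: How did the forecaster get from there to a barrier?

A: The forecaster reasoned that C9 would have to be partly bonded to both ends at once in so small a ring. It thought that a migrating carbon would find this motion geometrically and electronically difficult. The forecaster held that the nitrogens on C9 should support positive character there as the old bond loosens, and it thought that this would only soften the difficulty. The amino group on C4 was expected to help in the same limited way.

B: Did it say anything on the energy balance?

A: The forecaster argued that the product should lie above the starting material, since a carbon-carbon bond and a carbonyl double bond would be traded for a carbon-oxygen single bond and a cumulated pair of double bonds. From an uphill step through a small ring, the forecaster concluded that the barrier should be high and that the transition state should be late.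

B: And the two lengths?

A: The forecaster expected the breaking bond to be well stretched at the saddle point. It expected the forming bond to be fairly short already, since the transition state would be late.

B: Then the geometry. Where does C9 stand between its two partners?

A: C9 starts out bonded to C2, and the calculation gives C9-C2 at 1.50 Å at the reactant end of the path. At the saddle point it gives lengths of 1.78 Å for C9-O7 and 2.25 Å for C9-C2 at the transition state. The new bond ends up as C9-O7 at 1.39 Å at the product end of the path.

B: Lengths are one gauge. How far have the bonds themselves changed?

A: A convention is needed here: the bond orders are of Wiberg's kind, in the IAO basis and the charges are IAO charges, at B3LYP-D3(BJ)/def2-SVP. The calculation finds C9-C2 with a bond order of 0.27 at the transition state and C9-O7 with a bond order of 0.46. In terms of progress, C9-C2 has covered 74% of the way to its product bond order, and C9-O7 has covered 48% of the way to its product bond order.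

B: What of the two bonds inside the amide unit?

A: The calculation gives C4-C2 with a bond order of 1.21 and C4-O7 with a bond order of 1.32. As an average, the two forming and breaking bonds have made 61% of their change in bond order on average, and the calculation adds a synchronicity of 0.78 at the transition state.

B: The forecaster spoke of positive character on C9. What do the charges say?

A: The calculation puts a charge of 0.26 e on C9 at the reactant end of the path and a charge of 0.39 e on C9 at the transition state. For the carbon that C9 leaves, it gives a charge of -0.07 e on C2 at the reactant end of the path and a charge of -0.30 e on C2 at the transition state.

B: Now the energies. On what footing?

A: For all that comes now, energies are given in electronic energy at ωB97M-V/def2-TZVP//B3LYP-D3(BJ)/def2-SVP in the gas phase, unless something else is named, and a barrier is counted from the minimum at the reactant end of the path. The calculation gives a barrier of 80.8 kcal/mol in electronic energy above the minimum at the reactant end of the path at ωB97M-V/def2-TZVP//B3LYP-D3(BJ)/def2-SVP in the gas phase. For the balance between the two ends it gives a reaction energy of 42.8 kcal/mol in electronic energy between the minima at the two ends of the path at ωB97M-V/def2-TZVP//B3LYP-D3(BJ)/def2-SVP in the gas phase.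

B: Then the guesses, one by one. The height?

A: On the height, the blind forecast of 50.0 kcal/mol for the barrier in electronic energy above the minimum at the reactant end of the path at ωB97M-V/def2-TZVP//B3LYP-D3(BJ)/def2-SVP in the gas phase came out 30.8 kcal/mol too low.

B: The place of the saddle point?

A: On that, the blind forecast that the transition state would be late holds: the saddle point is late.

B: The new bond?

A: For the bond to oxygen, the blind forecast of 1.90 Å for C9-O7 at the transition state came out 0.12 Å too long, which counts as a hit.

B: And the old one?

A: For the bond to carbon, the forecast of 2.15 Å for C9-C2 came out 0.10 Å too short, which counts as a hit.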